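Two bonds have to be broken and none made in `C[C:7]1=[C:6](c2cccc(Cl)c2)[O:10][C:8](=[O:9])[C:2]1=[O:5]>>C[C:7]([C:6](c1cccc(Cl)c1)=[O:10])=[C:2]=[O:5].[C-:8]#[O+:9]`: O10-C8 and C8-C2. The reactant `C[C:7]1=[C:6](c2cccc(Cl)c2)[O:10][C:8](=[O:9])[C:2]1=[O:5]` is a five-membered ring of four carbons and one oxygen. Going round it from the oxygen, O10 is bonded to C8, which carries the carbonyl oxygen O9; C8 is bonded to C2, which carries the carbonyl oxygen O5; C2 is bonded to C7, which bears the methyl group; and C7 is double-bonded to C6, which bears the chlorophenyl group and closes the ring through O10. Both bonds that break end at C8. With them gone, C8 and O9 leave the ring as carbon monoxide, `[C-:8]#[O+:9]`, whose C8-O9 link is drawn as a triple bond. What stays behind is an open chain of O10, C6, C7, C2 and O5, with O10 and C2 each one bond short. The drawn product `C[C:7](=[C:2]=[O:5])[C:6](=[O:10])c1cccc(Cl)c1` supplies both bonds. O10-C6 rises to a double bond, and C6 is then a ketone carbon. C7-C6 drops to a single bond. C2-C7 rises to a double bond, and C2, still double-bonded to O5, is then the middle carbon of a ketene unit. The methyl group stays on C7 and the chlorophenyl group stays on C6. Every bond that changes lies in the ring or at its two carbonyl groups. What remains to ask is how high the barrier to this fragmentation stands.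

Energies are electronic, at B3LYP-D3(BJ)/def2-SVP; the barrier is counted from the minimum at the reactant end of the path; each number in a solvent rests on single points at the gas-phase geometries and is set against the gas phase; 0.5 kcal/mol or less counts as about the same. For this fragmentation the calculation finds a barrier of 35.4 kcal/mol in the gas phase. The conductor-like model raises the barrier by 2.9 kcal/mol in acetonitrile and raises it by 1.5 kcal/mol in toluene. SMD raises the barrier by 4.3 kcal/mol in acetonitrile and raises it by 2.7 kcal/mol in toluene. The two continuum models part most for acetonitrile: SMD gives a barrier 1.4 kcal/mol higher than the conductor-like model. Charges are IAO charges. The labelled atoms are the ring carbons C2, C6, C7 and C8, the ring oxygen O10 and the carbonyl oxygens O5 and O9, and the bonds that change at them are O10-C8, C8-C2, O10-C6, C8-O9, C2-C7, C7-C6 and C2-O5. Signs aside, the labelled atoms bear about as much charge at the transition state as at the reactant end of the path. Take 100 steps computed alike whose labelled atoms bear about as much charge, signs aside, at the transition state: acetonitrile in the conductor-like model lowers the barrier in 51 of them, leaves it about the same in 33 and raises it in 16; this step is among the 16 with the higher barrier; in SMD acetonitrile raises this step's barrier.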